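`Br[C:2]([CH:7]=[CH2:8])=[CH2:3].O=C(C(F)(F)F)[CH:5]=[CH2:4]`

Six carbon atoms make up the ring in which the bonds change: C2, C3, C4, C5, C8 and C7. Four of them belong to the diene `C=CC(=C)Br`, written with labels as `Br[C:2]([CH:7]=[CH2:8])=[CH2:3]`, in which C2 carries the bromine atom and is joined to the methylene end C3 and to C7. The other two belong to the alkene `C=CC(=O)C(F)(F)F`, written with labels as `O=C(C(F)(F)F)[CH:5]=[CH2:4]`, in which C5 carries the trifluoroacetyl group and C4 is a methylene end. In the drawn structures C8-C5 forms and C3-C4 forms. C7-C2 rises to a double bond. C8-C7 drops to a single bond, C2-C3 drops to a single bond and C5-C4 drops to a single bond. The product `O=C([C@H:5]1[CH2:8][CH:7]=[C:2](Br)[CH2:3][CH2:4]1)C(F)(F)F` is a cyclohexene that bears bromine on C2 and the acyl group on C5. At the saddle point the reacting atoms form a ring of six atoms, the diene is s-cis and the approach is exo.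

How high does this saddle point lie? The question has no answer until a convention is fixed. For what comes next, the level is ωB97M-V/def2-TZVP//B3LYP-D3(BJ)/def2-SVP in the gas phase and the energies are given in electronic energy, unless something else is named; a barrier is counted from the separated molecules. Under that convention the computed result is a barrier in electronic energy above the separated molecules at ωB97M-V/def2-TZVP//B3LYP-D3(BJ)/def2-SVP in the gas phase that comes to 13.7 kcal/mol.

From where else can the count start? Two molecules that meet offer a second starting point. For the same saddle point the calculation then yields a barrier in electronic energy above the complex of the two partners at ωB97M-V/def2-TZVP//B3LYP-D3(BJ)/def2-SVP in the gas phase that comes to 16.8 kcal/mol. How wide is the distance between the two zeros at the level of the geometry itself? There, counted from the complex of the two partners the barrier in electronic energy at B3LYP-D3(BJ)/def2-SVP in the gas phase is 5.1 kcal/mol higher than counted from the separated molecules. One caution: in a basis of this size each partner borrows the other's basis functions once the two are close, which lowers the complex and the transition state by a few kcal/mol against the separated molecules (basis-set superposition).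

What do other levels make of the same geometries? Set side by side, with the saddle point and the minima on both sides kept as optimised at B3LYP-D3(BJ)/def2-SVP, the barrier in electronic energy above the separated molecules in the gas phase comes to 5.7 kcal/mol at B3LYP-D3(BJ)/def2-SVP, 9.4 kcal/mol at B3LYP-D3(BJ)/def2-TZVP, 12.3 kcal/mol at M06-2X/def2-TZVP, 4.1 kcal/mol at PBE0-D3(BJ)/def2-SVP and 13.7 kcal/mol at ωB97M-V/def2-TZVP. Each value can also be read as a shift against the level of the geometry. With the basis set alone exchanged, in electronic energy in the gas phase, the change from B3LYP-D3(BJ)/def2-SVP to B3LYP-D3(BJ)/def2-TZVP//B3LYP-D3(BJ)/def2-SVP raises the barrier, counted from the separated molecules, by 3.8 kcal/mol. For a second functional, in electronic energy in the gas phase, the change from B3LYP-D3(BJ)/def2-SVP to M06-2X/def2-TZVP//B3LYP-D3(BJ)/def2-SVP raises the barrier, counted from the separated molecules, by 6.6 kcal/mol. For a third, in electronic energy in the gas phase, the change from B3LYP-D3(BJ)/def2-SVP to PBE0-D3(BJ)/def2-SVP//B3LYP-D3(BJ)/def2-SVP lowers the barrier, counted from the separated molecules, by 1.6 kcal/mol.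

What does a surrounding medium do to the number? Two solvents are each described by two continuum models. Going from the gas phase to a conductor-like polarizable continuum model of toluene at B3LYP-D3(BJ)/def2-SVP, in electronic energy, moves the barrier, counted from the separated molecules, by 0.1 kcal/mol, which counts as about the same. Going from the gas phase to the SMD (solvation model based on density) continuum model of toluene at B3LYP-D3(BJ)/def2-SVP, in electronic energy, moves the barrier, counted from the separated molecules, by 0.4 kcal/mol, which counts as about the same. Going from the gas phase to a conductor-like polarizable continuum model of acetonitrile at B3LYP-D3(BJ)/def2-SVP, in electronic energy, moves the barrier, counted from the separated molecules, by 0.1 kcal/mol, which counts as about the same. Going from the gas phase to the SMD (solvation model based on density) continuum model of acetonitrile at B3LYP-D3(BJ)/def2-SVP, in electronic energy, moves the barrier, counted from the separated molecules, by 0.7 kcal/mol, which counts as about the same.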